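Two molecules start out on both paths: the azide `CS(=O)(=O)[N:1]=[N+:6]=[N-:2]` and the alkene `C1CC[C:9](=[CH2:5])C1`. In the azide the three nitrogens stand in a row: N1 carries the methanesulfonyl group, N6 stands in the middle, and N2 is the terminal nitrogen with nothing else on it. In the alkene the double bond joins C9, a carbon of the five-membered ring, to C5, a methylene end outside the ring. The two ends of the azide add across this double bond, and a new ring of five atoms closes, with C9 shared between it and the old ring.

What differs is which end goes to which carbon. On the substituted carbon at terminal nitrogen path, N1-C5 and N2-C9 form: `CS(=O)(=O)[N:1]=[N+:6]=[N-:2].C1CC[C:9](=[CH2:5])C1>>CS(=O)(=O)[N:1]1[N:6]=[N:2][C:9]2(CCCC2)[CH2:5]1`, with the product `CS(=O)(=O)[N:1]1[CH2:5][C:9]2(CCCC2)[N:2]=[N:6]1`. On the substituted carbon at substituted nitrogen path, N1-C9 and N2-C5 form: `CS(=O)(=O)[N:1]=[N+:6]=[N-:2].C1CC[C:9](=[CH2:5])C1>>CS(=O)(=O)[N:1]1[N:6]=[N:2][CH2:5][C:9]12CCCC2`, with the product `CS(=O)(=O)[N:1]1[N:6]=[N:2][CH2:5][C:9]12CCCC2`. On each path C5-C9 drops to a single bond and N1-N6 drops to a single bond. Two questions stand open: what do the two transition states look like, and what barrier does each path have?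

Begin with the substituted carbon at terminal nitrogen path. At its saddle point the reacting atoms form a ring of five atoms. How do the two new contacts compare in length? N1-C5 at the transition state of the substituted carbon at terminal nitrogen path, 2.17 Å, and N2-C9, 2.19 Å, are about the same.

Now the substituted carbon at substituted nitrogen path, with the partners of each nitrogen exchanged. Its saddle point also has the reacting atoms in a ring of five atoms. Here the contact of N1 is with the carbon that carries the two ring bonds, and the contact of N2 is with the methylene end. Which of these two distances is the shorter one? N2-C5 at the transition state of the substituted carbon at substituted nitrogen path, 2.02 Å, is shorter than N1-C9, 2.32 Å.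

With both geometries in view, the energy comes next. What barrier does each path have? Here the level is ωB97M-V/def2-TZVP//B3LYP-D3(BJ)/def2-SVP in the gas phase, energies are told in electronic energy and a barrier is measured from the separated molecules, save where something else is named. Going from the substituted carbon at substituted nitrogen path to the substituted carbon at terminal nitrogen path raises the barrier in electronic energy above the separated molecules at ωB97M-V/def2-TZVP//B3LYP-D3(BJ)/def2-SVP in the gas phase by 3.2 kcal/mol, from 17.1 kcal/mol to 20.3 kcal/mol. The substituted carbon at substituted nitrogen path is favoured over the substituted carbon at terminal nitrogen path, of the paths computed.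

What sets the two transition states apart? The distances have a counterpart in the bond orders: the bond orders are of Wiberg's kind, in the IAO basis, at B3LYP-D3(BJ)/def2-SVP. Do the two new bonds move in balance on each path? The synchronicity at the transition state of the substituted carbon at terminal nitrogen path, 0.98, is larger than that at the transition state of the substituted carbon at substituted nitrogen path, 0.72. On the substituted carbon at substituted nitrogen path, which of the two new bonds has come further? At the transition state of the substituted carbon at substituted nitrogen path, N2-C5 is further along than N1-C9.

How much of the bond making has happened by the saddle point? The mean share of their change in bond order that the two forming bonds have made at the transition state of the substituted carbon at substituted nitrogen path, 35%, and that at the transition state of the substituted carbon at terminal nitrogen path, 34%, are about the same. As for the place of the saddle point on the path, the transition state is early in both paths.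

What energy do the two products show against the starting molecules? The reaction energy in electronic energy between the separate, relaxed molecules of the two sides at ωB97M-V/def2-TZVP//B3LYP-D3(BJ)/def2-SVP in the gas phase on the substituted carbon at terminal nitrogen path, -32.3 kcal/mol, is lower than that on the substituted carbon at substituted nitrogen path, -30.8 kcal/mol.

One more pair of barriers remains, from the method that produced the geometries. The barrier in electronic energy above the separated molecules at B3LYP-D3(BJ)/def2-SVP in the gas phase on the substituted carbon at substituted nitrogen path, 9.0 kcal/mol, is lower than that on the substituted carbon at terminal nitrogen path, 13.6 kcal/mol.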